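Student: When people quote "the barrier" of a step, which number do they mean, and how can one saddle point carry several?

Tutor: Let us take one step and read it before any number comes in. Here it is, with labels: `[CH:5]#[N+:8][NH-:7].c1csc([CH:3]=[O:9])c1>>c1csc([C@@H:3]2[NH:7][N:8]=[CH:5][O:9]2)c1`. The first molecule is a chain of three heavy atoms. C5 carries one hydrogen and a triple bond to N8, N8 has a formal positive charge, and N7 has a formal negative charge and one hydrogen. The second molecule has a carbonyl group, C3 double-bonded to O9. C3 also carries one hydrogen and a thiophene ring.

On the right of the arrow, two bonds have formed, C5-O9 and N7-C3. They close a ring of C3, N7, N8, C5 and O9, with the thiophene ring still on C3. O9-C3 drops to a single bond, and C5-N8 is drawn as a double bond in the product. As drawn, from left to right, this step is a 1,3-dipolar cycloaddition of a nitrile imine to a carbonyl group.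

So how high is the saddle point on this path? And what happens to that height as we change the kind of energy?

For our starting point, energies are given in electronic energy at ωB97M-V/def2-TZVP//B3LYP-D3(BJ)/def2-SVP in the gas phase, unless something else is named, and a barrier is counted from the separated molecules. On that footing, the step has a barrier of 8.2 kcal/mol in electronic energy above the separated molecules at ωB97M-V/def2-TZVP//B3LYP-D3(BJ)/def2-SVP in the gas phase. That figure is the first of several for the same saddle point.

The next question concerns vibration. Zero-point energy is the vibrational energy that a molecule keeps even at absolute zero. With it included, the step has a barrier of 9.6 kcal/mol in electronic energy with zero-point energy above the separated molecules at ωB97M-V/def2-TZVP//B3LYP-D3(BJ)/def2-SVP in the gas phase. Taken as a shift, going from electronic energy to electronic energy with zero-point energy at B3LYP-D3(BJ)/def2-SVP in the gas phase raises the barrier, counted from the separated molecules, by 1.4 kcal/mol.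

Enthalpy comes next, and the saddle point carries a barrier of 9.0 kcal/mol in enthalpy above the separated molecules at ωB97M-V/def2-TZVP//B3LYP-D3(BJ)/def2-SVP in the gas phase. As a shift, going from electronic energy to enthalpy at B3LYP-D3(BJ)/def2-SVP in the gas phase moves the barrier, counted from the separated molecules, by 0.8 kcal/mol, which counts as about the same.

Now what does free energy do to the number? With harmonic modes, the step has a barrier of 21.1 kcal/mol in free energy (harmonic, 1 atm) above the separated molecules at ωB97M-V/def2-TZVP//B3LYP-D3(BJ)/def2-SVP in the gas phase. Taken as a shift, going from electronic energy to free energy (harmonic, 1 atm) at B3LYP-D3(BJ)/def2-SVP in the gas phase raises the barrier, counted from the separated molecules, by 12.9 kcal/mol.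

Then there is the treatment of the low modes. With that treatment changed and the standard state kept, the calculation arrives at a barrier of 21.7 kcal/mol in free energy (low modes after Grimme, 1 atm) above the separated molecules at ωB97M-V/def2-TZVP//B3LYP-D3(BJ)/def2-SVP in the gas phase.

The standard state is the last thing to vary. With harmonic modes again, the saddle point carries a barrier of 19.2 kcal/mol in free energy (harmonic, 1 M) above the separated molecules at ωB97M-V/def2-TZVP//B3LYP-D3(BJ)/def2-SVP in the gas phase. With the low modes treated as before, the step has a barrier of 19.8 kcal/mol in free energy (low modes after Grimme, 1 M) above the separated molecules at ωB97M-V/def2-TZVP//B3LYP-D3(BJ)/def2-SVP in the gas phase.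

Each of these numbers belongs to one and the same saddle point. And where does the step lead?

The step shows a -47.9 kcal/mol reaction energy in electronic energy between the minima at the two ends of the path at ωB97M-V/def2-TZVP//B3LYP-D3(BJ)/def2-SVP in the gas phase. The path has a -39.2 kcal/mol reaction energy in electronic energy between the minima at the two ends of the path at B3LYP-D3(BJ)/def2-SVP in the gas phase.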